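Look at the reactant with me, `C=[C:1](/[C:5](N)=[N:6]/N)[CH2:8]N`, and see what sits around the reacting atoms. C1 is an alkene carbon: it carries a terminal methylene group by a double bond, and it has single bonds to C5 and to C8. C8 is a methylene carbon with an amino group on it. C5 bears an amino group and is doubly bonded to N6, and N6 in turn carries an amino group.

Now the product, `C=[C:1]=[C:5](N)[N:6](N)[CH2:8]N`. What has to change? C8-N6 forms and C8-C1 breaks. C5-N6 drops to a single bond, and C5-C1 rises to a double bond, so C1 has two double bonds in the product. The four reacting atoms C1, C5, N6 and C8 form a ring of four atoms at the transition state.

What would you say from the structures alone? A forecaster who saw no number reasoned that a shift of a saturated carbon around so small a ring has no favourable orbital match. It pictured the transition state as a loosened pair of fragments, in which both partial bonds would be long and weak. The forecaster thought that the amino group on C8 could lend electron density to the migrating carbon, and, mistakenly, that the other amino groups could spread the opposite charge; they are π donors and cannot take up a negative charge by resonance. It judged the product to be the less stable side, so it expected a costly step even with the help it had assumed. For the geometry, the forecaster expected both partial bonds to be long, and it reasoned that the new carbon-nitrogen contact should be the shorter one since such a bond is shorter by nature. The forecaster thought that the breaking bond would be slightly further along than the forming one.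

How long are the two bonds at the saddle point? The calculation gives lengths of 2.33 Å for C8-N6 and 2.62 Å for C8-C1 at the transition state. On the forming bond: the forecast of 2.05 Å for C8-N6 was 0.28 Å too short. On the breaking bond: the forecast of 2.15 Å for C8-C1 was 0.47 Å too short.

How far has each bond come? A word on definitions: bond orders are Wiberg bond orders in the IAO basis and charges are IAO charges, at B3LYP-D3(BJ)/def2-SVP on the data set's geometries. On the new bond, C8-N6 has made 27% of its change in bond order at the transition state, and on the old one, C8-C1 has made 74% of its change in bond order. On the comparison of the two: the blind forecast that C8-C1 would be further along than C8-N6 at the transition state holds: C8-C1 is further along than C8-N6 at the transition state. Where does that place the saddle point between the two sides? The calculation says that on average the two forming and breaking bonds stand at 50% of their change in bond order at the transition state, and this is a central transition state. What about the two bonds of the ring that stay? The calculation finds a bond order of 1.23 for C5-C1 at the transition state and a bond order of 1.46 for C5-N6.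

Where does the charge sit? The calculation puts a charge of -0.06 e on C8, beside a charge of -0.31 e on C1 and a charge of -0.29 e on N6.

Now you can ask about energy, and the convention comes in here: the level is B3LYP-D3/TZVP in the gas phase and the energies are given in electronic energy, unless something else is named; a barrier is counted from the reactant as the data set optimised it on its own. The RGD1 data set reports no path followed from this saddle point at a DFT level; it assigned the saddle point to this reaction with a trained classifier; the energies, at B3LYP-D3/TZVP, are the set's own, and the bond orders and charges are ours, at B3LYP-D3(BJ)/def2-SVP on the set's geometries. How high is the climb? The calculation gives a barrier of 80.6 kcal/mol in electronic energy at B3LYP-D3/TZVP in the gas phase (above the reactant as the data set optimised it on its own). On that height: the blind forecast of 46.0 kcal/mol for the barrier in electronic energy at B3LYP-D3/TZVP in the gas phase (above the reactant as the data set optimised it on its own) was 34.6 kcal/mol too low. How do the two sides compare? The calculation gives a 32.2 kcal/mol reaction energy in electronic energy at B3LYP-D3/TZVP in the gas phase (between the molecules of the two sides, each as the data set optimised it on its own). And the way back? For the back reaction the calculation gives a 48.4 kcal/mol reverse barrier in electronic energy at B3LYP-D3/TZVP in the gas phase (above the product as the data set optimised it on its own).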